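`C=C[C:2]#[N+:7][O-:1].O=C/[CH:5]=[CH:3]/C(F)(F)F>>C=C[C:2]1=[N:7][O:1][C@@H:5](C=O)[C@@H:3]1C(F)(F)F`

`C=C[C:2]#[N+:7][O-:1].O=C/[CH:5]=[CH:3]/c1ccco1>>C=C[C:2]1=[N:7][O:1][C@@H:5](C=O)[C@@H:3]1c1ccco1`

The two reactions drawn here belong to one class: read from left to right, each is a 1,3-dipolar cycloaddition of a nitrile oxide to an alkene.

The trifluoromethyl member and the 2-furyl member share one nitrile oxide, `C=C[C:2]#[N+:7][O-:1]`, in which C2 carries a vinyl group and is triply bonded to N7, and N7 is bonded to O1, with a positive formal charge on N7 and a negative one on O1. They also share the frame of the alkene partner: a double bond C3-C5 with an aldehyde group on C5. In both reactions two bonds form, C2-C3 and O1-C5. C3-C5 drops to a single bond, and C2-N7, drawn triple in the nitrile oxide, is drawn double in the product. The one group that is changed stands on C3: a trifluoromethyl group in the trifluoromethyl member, `O=C/[CH:5]=[CH:3]/C(F)(F)F`, and a 2-furyl group, attached through a ring carbon, in the 2-furyl member, `O=C/[CH:5]=[CH:3]/c1ccco1`. C3 is a reacting atom, and the changed group therefore sits directly on an atom that gains a bond. The products are `C=C[C:2]1=[N:7][O:1][C@@H:5](C=O)[C@@H:3]1C(F)(F)F` and `C=C[C:2]1=[N:7][O:1][C@@H:5](C=O)[C@@H:3]1c1ccco1`: each holds a five-membered ring of C2, N7, O1, C5 and C3, with the vinyl group on C2 and the aldehyde group on C5.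

One set of geometries, from the gas phase, serves both media; the two barriers have the same kind of zero: the separated molecules; no lower barrier is named where the two lie within 1.0 kcal/mol; all barriers here are electronic energies from one level, B3LYP-D3(BJ)/def2-SVP.

For the trifluoromethyl member the barrier in the gas phase is 4.3 kcal/mol, for the 2-furyl member it is 10.3 kcal/mol: the two lie 6.0 kcal/mol apart, and the trifluoromethyl member has the lower barrier.

In a conductor-like polarizable continuum model of toluene the barrier is 5.7 kcal/mol for the trifluoromethyl member and 11.8 kcal/mol for the 2-furyl member; the gap is 6.1 kcal/mol, and the lower barrier is the trifluoromethyl member's.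

Between the gas phase and the conductor-like model of toluene the two barriers move by +1.4 kcal/mol (the trifluoromethyl member) and +1.5 kcal/mol (the 2-furyl member): the gap (the 2-furyl member's barrier less the trifluoromethyl member's) goes from +6.0 kcal/mol to +6.1 kcal/mol and so moves by 0.1 kcal/mol.

Across 781 counted pairs of 884 reactions in this class, by size, the median move is 0.9 kcal/mol for a barrier and 0.2 kcal/mol for a gap, and eight gaps of ten move by 0.4 kcal/mol or less; among the 445 pairs with a called gap in the gas phase the order is the same in the conductor-like model of toluene for 420, the other way round for none and too close to call for 25; this pair is among those counted.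

Turning to a further pair of the class, the gap in the gas phase stands for the gap in the conductor-like model of toluene, give or take 0.4 kcal/mol in eight cases of ten; against a gap's 0.2 kcal/mol, a barrier's own median move is 0.9 kcal/mol: twice as much or more; these numbers leave aside how near the continuum model comes to the truth.

This pair's own move of the gap, 0.1 kcal/mol, lies within the 0.4 kcal/mol that covers eight cases of ten; the pair's order holds: the trifluoromethyl member has the lower barrier in the gas phase and in the conductor-like model of toluene.

How often such an estimate holds was counted on some computed cases of the class; for further cases it may hold less often.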